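`[RhH2+:1]<-1<-2(<-[OH:3]C)(<-[P:2](c3ccccc3)(CC[P:7]2(c2ccccc2)c2ccccc2)c2ccccc2)<-[CH2:6]=[CH:5]1C/C=C\C/C=C\CCOS(O)(=O)=[O:8]`

Around Rh1 sit P2 and P7, an oxygen that carries H3, the atom H1 together with a further hydride, and the side-on pair C5-C6, the terminal alkene of a long chain that ends in a hydrogen sulfate group: `[RhH2+:1]<-1<-2(<-[OH:3]C)(<-[P:2](c3ccccc3)(CC[P:7]2(c2ccccc2)c2ccccc2)c2ccccc2)<-[CH2:6]=[CH:5]1C/C=C\C/C=C\CCOS(O)(=O)=[O:8]>>[RhH+:1]<-1(<-[P:2](c2ccccc2)(c2ccccc2)CC[P:7]1(c1ccccc1)c1ccccc1)([C@H:5]([CH3:6])C/C=C\C/C=C\CCOS(O)(=[O:8])=O)<-[OH:3]C`. Coordinates and energies come from OrbMol v2, a neural network potential. At the start Rh1 holds bis(diphenylphosphino)ethane and methanol. The whole is a cation with one charge, treated without a counterion. In kind, the step is an insertion of an alkene into one rhodium-hydrogen bond of a cationic dihydride. The internal alkenes of the chain and the further hydride on Rh1 stay as drawn, while C5, the carbon carrying the chain, ends as the alkyl carbon on Rh1, with C6 as a methyl group. This is one step of the cycle, from a complex treated as already formed. Which bonds change along the way? C6-H1 forms, and Rh1-H1 and Rh1-C6 pass into an agostic contact. Does the alkene have to turn on the metal before H1 moves? The alkene starts lined up with the bond from Rh1 to H1, so no turn is in the barrier. How many arrangements of the ligands enter the calculation? One arrangement of the ligands was computed. Is the tie from Rh1 to H1 and C6 gone once the step is over? The drawing leaves it out, but at the end H1 and C6 are still held by Rh1, an agostic contact. How far does H1 travel from the metal, and what do the other atoms around it do? Rh1-H1 is 1.62 Å at the saddle, against 1.58 Å at the start and 1.83 Å at the end. At the saddle point Rh1-C6 stands at 2.24 Å; it is 2.27 Å at the start and 2.31 Å at the end. At the end C6-H1 measures 1.19 Å. The saddle-point length of C6-H1 is left out, as the method fixes it less well. C5-C6 stands at 1.42 Å at the transition state, against 1.37 Å at the start and 1.49 Å at the end. Rh1-C5 goes from 2.15 Å in the transition structure to 2.07 Å at the end. At the saddle point Rh1-P7 reads 2.33 Å; it is 2.37 Å at the start and 2.24 Å at the end. At the start Rh1-P2 is 2.26 Å, at the transition state 2.31 Å, at the end 2.36 Å. Does the contact between H3 of the methanol and O8 of the sulfate group survive the step? The contact H3···O8 keeps the value 1.9 Å from start to end. OrbMol v2 was fitted to ωB97M-V/def2-TZVPD, and a small network taught at that level on similar steps corrected the electronic energies. Zero-point energy is missing from the electronic energies, while a hydrogen moves in this step. The measure is gas-phase electronic energy, from the starting minimum. The step passes over a barrier of 5.3 kcal/mol. One initial conformer underlies the barrier. End minus start comes to 0.3 kcal/mol, and the two count as level.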